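Two bonds have to be made and one broken in `FC(F)(F)[C:4]#[CH:6].N#CCO[BH:5]OCC#N>>N#CCO[B:5](OCC#N)/[CH:6]=[CH:4]/C(F)(F)F`: C6-B5 and C4-H5 form, and B5-H5 breaks. The step drawn here, read from left to right, is a hydroboration of an alkyne by a free monomeric borane, boron and hydrogen adding to one side over four centres.

The left side holds two partners. In `FC(F)(F)[C:4]#[CH:6]` the triple bond runs between C4 and C6; C4 carries the trifluoromethyl group, with its three fluorine atoms on one carbon, and C6 carries a hydrogen of its own. In `N#CCO[BH:5]OCC#N` B5 carries H5 and two oxygen atoms, and each oxygen leads through a methylene group to a cyano group. In `N#CCO[B:5](OCC#N)/[CH:6]=[CH:4]/C(F)(F)F` B5 is attached to C6, the former H5 is attached to C4, and C6-C4 is drawn as a double bond, with the trifluoromethyl group still on C4. B5 keeps both oxygen atoms. Each new bond ends at one carbon of the former triple bond, so C6 and C4 each take one new partner. H5 leaves B5 and ends on C4, so this one atom stands in two of the three bonds that the drawing marks. The left side has no bond between boron and carbon.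

Throughout, the level is B3LYP-D3(BJ)/def2-SVP in the gas phase, the energies are given in electronic energy and a barrier is counted from the complex of the two partners, unless something else is named. In what comes, bond orders are Wiberg bond orders in the IAO basis.

The atoms to look at are B5, C6, C4 and H5. The point at 1% of the stretch of the path in which the bonds change has an electronic energy at B3LYP-D3(BJ)/def2-SVP in the gas phase of 15.8 kcal/mol above the complex of the two partners, with 2.36 Å for C6-B5 (bond order 0.13), 2.30 Å for C4-H5 (0.00), 1.20 Å for B5-H5 (0.92).

Where does the transition state lie? The transition state is reached at 34% of the stretch of the path in which the bonds change. What do C6-B5, C4-H5 and B5-H5 measure there? The point at 34% of the stretch of the path in which the bonds change has an electronic energy at B3LYP-D3(BJ)/def2-SVP in the gas phase of 33.9 kcal/mol above the complex of the two partners, with 1.80 Å for C6-B5 (bond order 0.52), 1.66 Å for C4-H5 (0.18), 1.27 Å for B5-H5 (0.65).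

How high is the barrier? The computed climb comes out as a barrier of 33.9 kcal/mol above the complex of the two partners, in electronic energy at B3LYP-D3(BJ)/def2-SVP in the gas phase, and right beside it stands a barrier of 34.0 kcal/mol above the complex of the two partners, in electronic energy at ωB97M-V/def2-TZVP//B3LYP-D3(BJ)/def2-SVP in the gas phase.

How far along is the transition state? Judged by how far the bond changes have come at the transition state, 34% on average (under 40% early, over 60% late), the transition state is early; the per cent of the stretch says where it lies on the way, which is another measure. Along the path the bonds change in one stage.

The atom to watch from here is H5, which the drawing moves from B5 to C4. The point at 76% of the stretch of the path in which the bonds change has an electronic energy at B3LYP-D3(BJ)/def2-SVP in the gas phase of 0.3 kcal/mol below the complex of the two partners, with 1.55 Å for C6-B5 (bond order 0.91), 1.12 Å for C4-H5 (0.82), 1.79 Å for B5-H5 (0.08).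

The path goes on beyond the point at 76% of that stretch: the energy there is still 49.9 kcal/mol above the minimum at the product end of the path. The calculation gives a reaction energy of -50.2 kcal/mol between the minima at the two ends of the path, in electronic energy at B3LYP-D3(BJ)/def2-SVP in the gas phase.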